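A: Can you walk me through this reaction, from the two separate molecules all the way along the path to the ring?

B: Gladly. Stand at the reactant end of the path, with the two molecules as drawn: `[CH:9]#[N+:4][CH2-:3].C/[CH:6]=[CH:7]\CC#N>>C[C@@H:6]1[CH2:3][N:4]=[CH:9][C@@H:7]1CC#N`. As drawn, from left to right, this step is a 1,3-dipolar cycloaddition of a nitrile ylide to an alkene.

Take the partner `[CH:9]#[N+:4][CH2-:3]` on its own. It is a chain of three heavy atoms. C9 carries one hydrogen and is triply bonded to N4, N4 carries the formal positive charge, and C3 is a methylene end that carries the formal negative charge. The two outer atoms of that chain are C9 and C3.

Now the other partner, `C/[CH:6]=[CH:7]\CC#N`. Its double bond joins C6 and C7. C6 carries a methyl group, and C7 carries a methylene group that leads on to the cyano group.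

Then read the product, `C[C@@H:6]1[CH2:3][N:4]=[CH:9][C@@H:7]1CC#N`, and follow its ring around: C6, C3, N4, C9, C7, and back to C6. That product holds a ring of five atoms.

Comparing the two sides, two bonds form: C9-C7 and C3-C6. Each of them joins an outer atom of the chain to one carbon of the double bond. C7-C6 drops to a single bond, and C9-N4 drops from a triple to a double bond. C6 keeps its methyl group, and C7 keeps the methylene group with the cyano group.

Two conventions go with all the numbers from here on. What follows is electronic energy at B3LYP-D3(BJ)/def2-SVP in the gas phase, with each barrier counted from the complex of the two partners, wherever nothing else is named. By bond order is meant the Wiberg bond order in the IAO basis, by charge the IAO charge.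

Take, in the calculation, the distance between C9 and C7 and the one between C3 and C6. 24% of the way along the stretch of the path in which the bonds change, the electronic energy at B3LYP-D3(BJ)/def2-SVP in the gas phase lies 9.5 kcal/mol above the complex of the two partners; C9-C7 measures 2.54 Å (bond order 0.15), C3-C6 measures 2.53 Å (0.15).

Where does the transition state lie? The transition state is reached at 35% of the stretch of the path in which the bonds change.

And how high does it stand? The calculation finds a 10.8 kcal/mol barrier in electronic energy above the complex of the two partners at B3LYP-D3(BJ)/def2-SVP in the gas phase. Beside it belongs a 12.9 kcal/mol barrier in electronic energy above the complex of the two partners at ωB97M-V/def2-TZVP//B3LYP-D3(BJ)/def2-SVP in the gas phase.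

How far have the two forming bonds come there? The two forming bonds have made 26% of their change in bond order at the transition state, on average: by that measure (under 40% early, over 60% late) it is early; where it lies on the way, in per cent of the stretch, is another measure. Along the path the bonds change in one stage.

On the computed path, turn once more to C9 and C7, and to C3 and C6, beyond the transition state. 49% of the way along the stretch of the path in which the bonds change, the electronic energy at B3LYP-D3(BJ)/def2-SVP in the gas phase lies 7.5 kcal/mol above the complex of the two partners; C9-C7 measures 2.27 Å (bond order 0.43), C3-C6 measures 2.24 Å (0.47).

From the point at 49% of that stretch the energy has 70.5 kcal/mol yet to fall to the minimum at the product end of the path. Next comes a reaction energy of -63.0 kcal/mol in electronic energy between the minima at the two ends of the path at B3LYP-D3(BJ)/def2-SVP in the gas phase.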